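Take the drawing first: `CO[C:6](=[CH2:9])[O:2][CH2:7][C:4]#[C:5]c1ccc(F)cc1>>CO[C:6]([CH2:9][C:5](c1ccc(F)cc1)=[C:4]=[CH2:7])=[O:2]`. You see a methoxy group and a methylene end, C9, on C6, and C6 is tied through O2 to C7. From C7 the chain runs on to C4 and then to C5, and C4 and C5 share the triple bond. What sits on C5? Here it is a 4-fluorophenyl group, its ring bonded directly to C5. Now look at the partner, `CO[C:6](=[CH2:9])[O:2][CH2:7][C:4]#[C:5]CC#N>>CO[C:6]([CH2:9][C:5](CC#N)=[C:4]=[CH2:7])=[O:2]`, where a cyanomethyl group stands on that atom, with a methylene carbon between C5 and the cyano group. Nothing else differs.

Which bonds must change? C9-C5 forms and O2-C7 breaks, and the reacting atoms form a ring of six atoms at the transition state. On the product side you find an ester at C6 and an allene running C5, C4, C7. The one change stands on an atom that gains a bond.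

What would you expect from the structures alone? The forecaster reasoned that partial positive charge would spread over C7, C4 and C5 during the loss of the carbon-oxygen bond. The forecaster argued that the 4-fluorophenyl ring could delocalize that charge through its pi system. It thought that the cyanomethyl group would offer no conjugation to C5 and would pull electron density away. The forecaster concluded that the 4-fluorophenyl member would have the lower barrier, and it guessed a size for the gap.

A word on the energies: unless something else is named, barriers are counted from the reactant at its lowest located minimum and given in electronic energy, in the gas phase, at ωB97M-V/def2-TZVP//B3LYP-D3(BJ)/def2-SVP. The blind forecast that the 4-fluorophenyl member would have the lower barrier does not hold: the barrier in electronic energy above the reactant at its lowest located minimum at ωB97M-V/def2-TZVP//B3LYP-D3(BJ)/def2-SVP in the gas phase for the cyanomethyl member, 24.2 kcal/mol, is lower than that for the 4-fluorophenyl member, 25.6 kcal/mol. The blind forecast of 2.0 kcal/mol for the gap by which the 4-fluorophenyl member would lie below the other, both barriers taken in electronic energy above the reactant at its lowest located minimum at ωB97M-V/def2-TZVP//B3LYP-D3(BJ)/def2-SVP in the gas phase, came out 3.4 kcal/mol too large. Going from the cyanomethyl group to the 4-fluorophenyl group on C5, the barrier in electronic energy above the reactant at its lowest located minimum at ωB97M-V/def2-TZVP//B3LYP-D3(BJ)/def2-SVP in the gas phase of the 4-fluorophenyl member lies 1.4 kcal/mol above that of the cyanomethyl member.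

What do the two transition states look like? Throughout what comes, by bond order is meant the Wiberg bond order in the IAO basis, at B3LYP-D3(BJ)/def2-SVP. Begin with the new bond at C5, the atom that carries the group. There, C9-C5 at the transition state of the 4-fluorophenyl member, 2.35 Å, is longer than that bond at the transition state of the cyanomethyl member, 2.23 Å. As for how far that bond has come, the share of its change in bond order that C9-C5 has made at the transition state of the cyanomethyl member, 31%, and that at the transition state of the 4-fluorophenyl member, 26%, are about the same.

Now turn to the bond that breaks. O2-C7 at the transition state of the 4-fluorophenyl member, 1.80 Å, is longer than that bond at the transition state of the cyanomethyl member, 1.65 Å. Measured by bond order, the share of its change in bond order that O2-C7 has made at the transition state of the cyanomethyl member, 30%, is smaller than that at the transition state of the 4-fluorophenyl member, 44%.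

How do the two bonds stand within each member? O2-C7 is further along than C9-C5 at the transition state of the 4-fluorophenyl member. At the transition state of the cyanomethyl member, C9-C5 and O2-C7 are about equally far along. Where on the path do the two saddle points sit? The transition state is early in both members.

And where does the step end? The reaction energy in electronic energy between the reactant and the product, each at its lowest located minimum at ωB97M-V/def2-TZVP//B3LYP-D3(BJ)/def2-SVP in the gas phase for the cyanomethyl member, -44.1 kcal/mol, is lower than that for the 4-fluorophenyl member, -39.7 kcal/mol.

And the O2-C7 distance at the transition state, how does it go with the barrier?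

In this pair the lower barrier in electronic energy above the reactant at its lowest located minimum at ωB97M-V/def2-TZVP//B3LYP-D3(BJ)/def2-SVP in the gas phase goes with the shorter O2-C7 distance at the transition state.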